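`C/[CH:3]=[CH:2]\[CH:6]=[CH2:5].O=C[CH:1]=[CH2:4]`

Two bonds have to be made: C5-C1 forms and C3-C4 forms. Nothing is broken outright. In the diene `C/[CH:3]=[CH:2]\[CH:6]=[CH2:5]` the bonds C5-C6 and C2-C3 each drop to a single bond, while C6-C2 between them rises to a double bond. In the dienophile `O=C[CH:1]=[CH2:4]` the bond C1-C4 drops to a single bond. The methyl group stands on C3, the aldehyde group on C1, and the product is `C[C@@H:3]1[CH:2]=[CH:6][CH2:5][C@@H:1](C=O)[CH2:4]1`, a cyclohexene.

What does the saddle point look like? There the reacting atoms C1, C4, C3, C2, C6 and C5 form a ring of six atoms, the diene is s-cis, and the approach is endo. This structure, like the minima on both sides of it, was optimised at B3LYP-D3(BJ)/def2-SVP in the gas phase. Every other level taken up below is a single point on those structures.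

How high is the barrier, and how does its value depend on the level that is asked? A convention comes before any energy: energies are given in electronic energy at B3LYP-D3(BJ)/def2-SVP in the gas phase, unless something else is named, and a barrier is counted from the separated molecules.

What does a change of level do while the basis set stays as it is? Here in electronic energy in the gas phase, the change from B3LYP-D3(BJ)/def2-SVP to PBE0-D3(BJ)/def2-SVP//B3LYP-D3(BJ)/def2-SVP lowers the barrier, counted from the separated molecules, by 1.8 kcal/mol.

What of the three levels with the other basis set? For the first of them, in electronic energy in the gas phase, the change from B3LYP-D3(BJ)/def2-SVP to M06-2X/def2-TZVP//B3LYP-D3(BJ)/def2-SVP raises the barrier, counted from the separated molecules, by 5.6 kcal/mol. For the second, in electronic energy in the gas phase, the change from B3LYP-D3(BJ)/def2-SVP to ωB97X-D/def2-TZVP//B3LYP-D3(BJ)/def2-SVP raises the barrier, counted from the separated molecules, by 7.4 kcal/mol. For the third, in electronic energy in the gas phase, the change from B3LYP-D3(BJ)/def2-SVP to ωB97M-V/def2-TZVP//B3LYP-D3(BJ)/def2-SVP raises the barrier, counted from the separated molecules, by 6.8 kcal/mol.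

Which barriers stand behind these shifts? The geometry's own level yields a barrier in electronic energy above the separated molecules at B3LYP-D3(BJ)/def2-SVP in the gas phase that comes to 14.8 kcal/mol. The single point with the same basis set has a barrier in electronic energy above the separated molecules at PBE0-D3(BJ)/def2-SVP//B3LYP-D3(BJ)/def2-SVP in the gas phase that comes to 13.0 kcal/mol. Next comes a barrier in electronic energy above the separated molecules at M06-2X/def2-TZVP//B3LYP-D3(BJ)/def2-SVP in the gas phase that comes to 20.4 kcal/mol. Then there is a barrier in electronic energy above the separated molecules at ωB97X-D/def2-TZVP//B3LYP-D3(BJ)/def2-SVP in the gas phase that comes to 22.2 kcal/mol. The list of barriers closes with a barrier in electronic energy above the separated molecules at ωB97M-V/def2-TZVP//B3LYP-D3(BJ)/def2-SVP in the gas phase that comes to 21.6 kcal/mol.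

What do the same levels say of the energy of the whole step, from the two molecules to the ring compound? The optimisation's own level comes to a reaction energy in electronic energy between the separate, relaxed molecules of the two sides at B3LYP-D3(BJ)/def2-SVP in the gas phase that comes to -43.5 kcal/mol. Its companion in basis set has a reaction energy in electronic energy between the separate, relaxed molecules of the two sides at PBE0-D3(BJ)/def2-SVP//B3LYP-D3(BJ)/def2-SVP in the gas phase that comes to -53.8 kcal/mol. The next single point shows a reaction energy in electronic energy between the separate, relaxed molecules of the two sides at M06-2X/def2-TZVP//B3LYP-D3(BJ)/def2-SVP in the gas phase that comes to -43.1 kcal/mol. After it stands a reaction energy in electronic energy between the separate, relaxed molecules of the two sides at ωB97X-D/def2-TZVP//B3LYP-D3(BJ)/def2-SVP in the gas phase that comes to -44.1 kcal/mol. The remaining calculation finds a reaction energy in electronic energy between the separate, relaxed molecules of the two sides at ωB97M-V/def2-TZVP//B3LYP-D3(BJ)/def2-SVP in the gas phase that comes to -45.0 kcal/mol.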